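A: On seeing `[H]/N=[CH:8]/[C:7](C)=[C:3]=[N:2]C` and `[H]/N=[CH:8]/[N:2](C)[C:3]#[C:7]C`, the forecaster thought of a shift of the imine carbon C8 along the cumulated unit. The carbon C8 leaves C7 and ends on N2. C7-C8 breaks and C8-N2 forms.

B: And the frame that it travels over?

A: As drawn, C7-C3 rises to a triple bond and N2-C3 drops to a single bond. The reacting atoms C7, C3, N2 and C8 form a ring of four atoms at the transition state.

B: What did the forecaster make of the cost?

A: The forecaster reasoned that a migration through so small a ring should be costly. It reasoned that the migrating carbon would have to bridge two atoms that are not neighbours.

B: Did it see any relief?

A: The forecaster argued that the lone pair on N2 and an electrophilic C8 should give the shift some polar help. It thought that the lone pair of the imine nitrogen on C8 could help as well. The forecaster concluded that the barrier should lie below that of a purely forbidden shift, yet that it should still be high.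

B: And the geometry?

A: The forecaster assumed that the two sides would be close in energy. It inferred that bond making and bond breaking should be about equally advanced. Both bonds were expected to be stretched by alike amounts beyond their equilibrium values, and the saddle point was expected to be central.

B: Then to the calculation. Start with the geometry. How long is the forming bond?

A: The optimised saddle point has a C8-N2 distance of 2.01 Å at the transition state, against a C8-N2 distance of 1.39 Å at the product end of the path. The blind forecast of 1.95 Å for C8-N2 at the transition state is 0.06 Å shorter than the calculated value and counts as a hit.

B: What about the bond that is given up?

A: It starts from a C7-C8 distance of 1.47 Å at the reactant end of the path, and the saddle point shows a C7-C8 distance of 2.30 Å at the transition state. On this distance, the forecast of 2.05 Å for C7-C8 is 0.25 Å shorter than the calculated value.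

B: Is it a proper saddle point?

A: It carries a single imaginary frequency of 351i cm-1.

B: Lengths are one measure. How far have the bonds come electronically?

A: A convention is needed here: by bond order is meant the Wiberg bond order in the IAO basis, by charge the IAO charge, at B3LYP-D3(BJ)/def2-SVP. C8-N2 stands at 25% of its change in bond order at the transition state. C7-C8 stands at 87% of its change in bond order. Bond breaking thus runs ahead of bond making, against the forecaster's guess that the two would be about equally advanced.

B: How do the two combine?

A: On average the two forming and breaking bonds stand at 56% of their change in bond order. As to the place of the saddle point on the path, the blind forecast that the transition state would be central holds: the saddle point is central.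

B: Now the energies. How are they counted?

A: Throughout, energies are given in electronic energy at ωB97M-V/def2-TZVP//B3LYP-D3(BJ)/def2-SVP in the gas phase, unless something else is named, and a barrier is counted from the minimum at the reactant end of the path. The two ends of the path are separated by a reaction energy of 8.2 kcal/mol in electronic energy between the minima at the two ends of the path at ωB97M-V/def2-TZVP//B3LYP-D3(BJ)/def2-SVP in the gas phase. At this level the two sides lie further apart in energy than the forecaster assumed.

B: And the height of the climb?

A: The calculation finds an 87.1 kcal/mol barrier in electronic energy above the minimum at the reactant end of the path at ωB97M-V/def2-TZVP//B3LYP-D3(BJ)/def2-SVP in the gas phase. The blind forecast of 38.0 kcal/mol for the barrier in electronic energy above the minimum at the reactant end of the path at ωB97M-V/def2-TZVP//B3LYP-D3(BJ)/def2-SVP in the gas phase lies 49.1 kcal/mol under the calculated value.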